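`C[C:9]#[N+:1][O-:7].C[C:6]1=[CH:2]CCC1=O>>C[C:9]1=[N:1][O:7][C@@H:2]2CCC(=O)[C@:6]12C`

`C[C:9]#[N+:1][O-:7].CO[C:6]1=[CH:2]CCC1=O>>CO[C@@:6]12C(=O)CC[C@@H:2]1[O:7][N:1]=[C:9]2C`

The two reactions shown share their class: either one, taken from left to right as drawn, is a 1,3-dipolar cycloaddition of a nitrile oxide to an alkene.

The single change between the two structures stands on C6: the methyl member has a methyl group there, and the methoxy member has a methoxy group, bonded to C6 through its oxygen. The left-hand side of each reaction holds two molecules. One is the nitrile oxide, with a methyl group on C9, a triple bond C9-N1, a formal positive charge on N1 and a formal negative charge on O7. The other is a five-membered ring ketone, in which the double bond C6-C2 stands next to the carbonyl carbon, bonded to it through C6. The right-hand side of each reaction holds one molecule with two fused five-membered rings. Two bonds form, C9-C6 and O7-C2, and they close a new ring of C9, N1, O7, C2 and C6, which shares C6-C2 with the carbon ring. C9-N1 drops to a double bond, C6-C2 drops to a single bond, and the formal charges on N1 and O7 are gone. The changed group sits directly on C6, an atom whose bonds change, on both sides: on the left-hand side at a doubly bonded ring carbon, and on the right-hand side at a ring-fusion carbon that carries C9, C2 and the carbonyl carbon as its other neighbours.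

Lower means further towards the negative; at 1.0 kcal/mol or less apart, two reaction energies are too close to call; for both members the reaction energy is taken between the separate, relaxed molecules of the two sides, right-hand side less left-hand side; the level B3LYP-D3(BJ)/def2-SVP and the gas phase are common to the four reaction energies; the same structures, optimised at B3LYP-D3(BJ)/def2-SVP, are used for both kinds of energy, and the harmonic frequencies come from that level; the conditions behind a free energy are an ideal gas at 1 atm for each molecule, and 298.15 K; where two molecules become one, the free motion of two is traded for vibration in one, and the entropy so lost puts the reaction energy in free energy above the electronic one. In electronic energy, -37.9 kcal/mol is computed as the reaction energy of the methyl member, -34.2 kcal/mol as that of the methoxy member; the methyl member's reaction energy is the lower of the two, by 3.7 kcal/mol. The methyl member has a reaction energy of -20.5 kcal/mol in free energy, the methoxy member one of -18.0 kcal/mol; the difference comes to 2.5 kcal/mol, and the lower value belongs to the methyl member. The difference, the methoxy member's reaction energy less the methyl member's, is what a formal exchange would cost or give: the methoxy member's reaction forwards together with the methyl member's backwards. The step from electronic energy to free energy changes the reaction energy of the methyl member by +17.4 kcal/mol and that of the methoxy member by +16.2 kcal/mol; with its sign, the difference is +3.7 kcal/mol before and +2.5 kcal/mol after the change, 1.2 kcal/mol apart. From 961 reactions of this class 865 pairs were formed and counted: one reaction energy shifts by 17.2 kcal/mol and a pair's difference by 0.5 kcal/mol (median sizes); in eight pairs out of ten the difference changes by 1.0 kcal/mol at most; of 624 pairs with a lower member in electronic energy, that member is still the lower in free energy in 553, the other one in none, and the call is too close in 71; that count includes this pair. On a further pair from this class, take the difference in free energy to be its value in electronic energy: within 1.0 kcal/mol of that value eight times out of ten; the ranking is kept in 553 of 624 ranked pairs; one reaction energy alone shifts by 17.2 kcal/mol in the median, at least double the 0.5 kcal/mol of a difference; what is measured is the change of the kind of energy, not the error of the harmonic treatment. Carried over unchanged, this pair's difference would be off by 1.2 kcal/mol, outside the 1.0 kcal/mol allowed; the methyl member stays the lower member, in electronic energy and in free energy.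

How often such an estimate holds was counted on some computed cases of the class; for further cases it may hold less often.

On the same geometries the more reliable ωB97M-V/def2-TZVP gives electronic reaction energies of -44.7 kcal/mol for the methyl member and -41.2 kcal/mol for the methoxy member.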